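`[CH3:7][N:2]=[CH2:9].C=[C:3]=[N:5]C`

Look at the ring of six atoms in which the bonds change at the saddle point: C3, C9, N2, C7, H7 and N5. You can trace it yourself from the labelled reaction, `[CH3:7][N:2]=[CH2:9].C=[C:3]=[N:5]C>>C=[C:3]([NH:5]C)[CH2:9][N:2]=[CH2:7]`.

Who brings what? The imine `[CH3:7][N:2]=[CH2:9]` brings four of the ring atoms: the methylene carbon C9, the nitrogen N2, the methyl carbon C7 and one of its hydrogens, H7. The other molecule, `C=[C:3]=[N:5]C`, brings the central carbon C3 and its nitrogen N5.

Now read the changes off the drawings. C3-C9 forms and joins the two molecules. N5-H7 forms, while C7-H7 breaks, so the hydrogen passes from carbon to nitrogen. N5-C3 drops to a single bond. C9-N2 drops to a single bond, and C7-N2 rises to a double bond, so the imine double bond moves to the other side of N2. The product is `C=NCC(=C)NC`.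

Where do the geometries come from? The saddle point and the minima on both sides of it were optimised at B3LYP-D3(BJ)/def2-SVP in the gas phase; each of the other levels is a single point on those geometries. A convention before any energy: unless something else is named, an energy here is an electronic energy at B3LYP-D3(BJ)/def2-SVP in the gas phase, and a barrier is counted from the separated molecules.

What is open, then? How high is the climb to this saddle point, and by how much does the number move when you change the level?

Take the shifts one by one. To begin, set against B3LYP-D3(BJ)/def2-SVP, B3LYP/def2-SVP//B3LYP-D3(BJ)/def2-SVP raises the barrier, counted from the separated molecules, by 6.4 kcal/mol, both in electronic energy in the gas phase. Next, set against B3LYP-D3(BJ)/def2-SVP, M06-2X/def2-TZVP//B3LYP-D3(BJ)/def2-SVP raises the barrier, counted from the separated molecules, by 6.7 kcal/mol, both in electronic energy in the gas phase. And then, set against B3LYP-D3(BJ)/def2-SVP, ωB97M-V/def2-TZVP//B3LYP-D3(BJ)/def2-SVP raises the barrier, counted from the separated molecules, by 7.4 kcal/mol, both in electronic energy in the gas phase.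

And the barriers themselves, in the same order of levels? The calculation gives them side by side: on the geometries optimised at B3LYP-D3(BJ)/def2-SVP, the saddle point's and those of the minima on both sides, the barrier in electronic energy above the separated molecules in the gas phase comes to 29.5 kcal/mol at B3LYP-D3(BJ)/def2-SVP, 35.9 kcal/mol at B3LYP/def2-SVP, 36.1 kcal/mol at M06-2X/def2-TZVP and 36.9 kcal/mol at ωB97M-V/def2-TZVP.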